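Look at the bonds that have to be made and broken between the labelled atoms of this reaction: `COC(=O)C[N-:5]/[N+:1](C)=[N:7]/C.C[CH:8]=[CH2:3]>>COC(=O)C[N:5]1[N:1](C)[N:7](C)[CH2:3][C@@H:8]1C`. The step drawn here, read from left to right, is a 1,3-dipolar cycloaddition of an azimine to an alkene. Which bonds are new? Two bonds form, N7-C3 and N5-C8. And what gives way? N7-N1 drops to a single bond, and C3-C8 drops to a single bond. Who are the partners? The azimine, `C/[N:7]=[N+:1](\C)[N-:5]CC(=O)OC`, is a chain of three nitrogens, N5, N1 and N7. N5 carries the formal negative charge and a methylene group bearing a methyl ester. N1, the middle atom, carries the formal positive charge and a methyl group. N7, at the other end, carries a methyl group. The alkene, `[CH2:3]=[CH:8]C`, is propene: C3 is its methylene end, with two hydrogens, and C8 carries a methyl group and one hydrogen. What do you get? In `COC(=O)C[N:5]1[C@@H:8](C)[CH2:3][N:7](C)[N:1]1C`, you find N5, N1, N7, C3 and C8 in a ring of five atoms with no formal charge left, and C8 is a stereocentre, drawn with one configuration. One level serves throughout, B3LYP-D3(BJ)/def2-SVP, and the energies are electronic; a solvent model enters by single points alone, on the geometries optimised in the gas phase; a barrier is counted from the separated molecules. The transition state computed for this step is the endo one. For this step a barrier of 21.4 kcal/mol in the gas phase stands beside one of 23.1 kcal/mol in a conductor-like polarizable continuum model of acetonitrile, a shift of +1.7 kcal/mol with the change of medium. Among the steps counted for the class, 203 in all, the median of the shifts is +4.1 kcal/mol, and +1.7 kcal/mol to +6.3 kcal/mol is the span of eight in ten; this step belongs to those counted and lies at the lower edge of that span. For a further step that belongs to this class, add 4.1 kcal/mol to its barrier in the gas phase to estimate the one in the conductor-like model of acetonitrile, in most cases within 2.4 kcal/mol, the farthest that the span runs from its median; the margin takes up the spread of the shift: how near a continuum model comes to a real solvent is another matter; more than half of the median shift is margin here (2.4 kcal/mol of 4.1 kcal/mol): the direction carries to a further step, the size much less so. Carried out on this step, the rule gives 21.4 kcal/mol plus 4.1 kcal/mol, that is 25.5 kcal/mol; the calculation in the conductor-like model of acetonitrile gives 23.1 kcal/mol, a distance of 2.4 kcal/mol, inside the margin; had nothing been added, only 1.7 kcal/mol would lie between the two: this step is served better without the rule.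

How often such an estimate holds was counted on some computed cases of the class; for further cases it may hold less often.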